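Question: how does the barrier of the rearrangement `C[C@@H:4](CO)[C:8]#[N:9]>>C[C@@H:4](CO)[N+:9]#[C-:8]` move when the energy is taken at levels other than the one at which the geometries were optimised?

Answer. Two bonds change in this step: C4-C8 breaks and C4-N9 forms. In the reactant `C[C@@H:4](CO)[C:8]#[N:9]` the stereogenic carbon C4 carries a methyl group, a hydroxymethyl group and the cyano group, and it is joined to that group through C8. In the product `C[C@@H:4](CO)[N+:9]#[C-:8]` the same carbon is joined to N9, which is drawn with a positive formal charge, while C8 is now the terminal atom and is drawn with a negative formal charge. The triple bond between C8 and N9 is drawn on both sides of the arrow. The two-atom unit therefore changes the end by which it is attached to C4, and nothing else in the skeleton is touched. At the saddle point the reacting atoms C4, C8 and N9 form a ring of three atoms.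

An energy needs a convention, and it is this: the level is B3LYP-D3(BJ)/def2-SVP in the gas phase and the energies are given in electronic energy, unless something else is named; a barrier is counted from the minimum at the reactant end of the path. The saddle point and the minima on both sides of it were optimised at that level, and every other level enters as a single point on those same structures.

What is open, then? Which way does the barrier go when the dispersion term is left out and the basis set is kept? Which way does it go at each of the two levels with the triple-zeta basis set, and by how much?

The shifts come before the absolute values, taken in the order of the level names. For the nearest relative of the geometry's own level, set against B3LYP-D3(BJ)/def2-SVP, B3LYP/def2-SVP//B3LYP-D3(BJ)/def2-SVP moves the barrier, counted from the minimum at the reactant end of the path, by 0.4 kcal/mol, which counts as about the same, both in electronic energy in the gas phase. Going on to the next level, set against B3LYP-D3(BJ)/def2-SVP, M06-2X/def2-TZVP//B3LYP-D3(BJ)/def2-SVP lowers the barrier, counted from the minimum at the reactant end of the path, by 3.8 kcal/mol, both in electronic energy in the gas phase. For the remaining level, set against B3LYP-D3(BJ)/def2-SVP, ωB97M-V/def2-TZVP//B3LYP-D3(BJ)/def2-SVP lowers the barrier, counted from the minimum at the reactant end of the path, by 4.9 kcal/mol, both in electronic energy in the gas phase.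

How high is the climb itself at each of these levels? Taken in the same order, with the saddle point and the minima on both sides kept as optimised at B3LYP-D3(BJ)/def2-SVP, the barrier in electronic energy above the minimum at the reactant end of the path in the gas phase comes to 63.1 kcal/mol at B3LYP-D3(BJ)/def2-SVP, 63.6 kcal/mol at B3LYP/def2-SVP, 59.4 kcal/mol at M06-2X/def2-TZVP and 58.3 kcal/mol at ωB97M-V/def2-TZVP.

What does the step cost between its two end points? At the geometry's own level the calculation gives an 18.6 kcal/mol reaction energy in electronic energy between the minima at the two ends of the path at B3LYP-D3(BJ)/def2-SVP in the gas phase. The next level in the order yields an 18.8 kcal/mol reaction energy in electronic energy between the minima at the two ends of the path at B3LYP/def2-SVP//B3LYP-D3(BJ)/def2-SVP in the gas phase. Then comes an 18.7 kcal/mol reaction energy in electronic energy between the minima at the two ends of the path at M06-2X/def2-TZVP//B3LYP-D3(BJ)/def2-SVP in the gas phase. The remaining single points give a 19.1 kcal/mol reaction energy in electronic energy between the minima at the two ends of the path at ωB97M-V/def2-TZVP//B3LYP-D3(BJ)/def2-SVP in the gas phase.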